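`CC(C)O[C@H:2]1[CH2:6][C:7](c2ccccc2)=[N:4]1>>CC(C)O/[CH:2]=[N:4]/[C:7](c1ccccc1)=[CH2:6]`

`FC(F)(F)O[C@H:2]1[CH2:6][C:7](c2ccccc2)=[N:4]1>>FC(F)(F)O/[CH:2]=[N:4]/[C:7](c1ccccc1)=[CH2:6]`

One class holds both reactions shown: taken from left to right as drawn, either one is a four-electron ring opening of a 1-azetine.

The single change between the two structures is the group on C2: an isopropoxy group in the isopropoxy member, a trifluoromethoxy group in the trifluoromethoxy member. On the left-hand side of each reaction stands a four-membered ring of three carbons and one nitrogen. Its atoms are C2, C6, C7 and N4: C6 is a methylene carbon between C2 and C7, C7 carries a phenyl group and a double bond to N4, and N4 has a single bond to C2. On the right-hand side stands an open chain, with its atoms in the order C2, N4, C7, C6 and the methylene carbon C6 at one end. C2-C6 breaks, so the right-hand side has no ring of these atoms. C6-C7 rises to a double bond, N4-C2 rises to a double bond, and C7-N4 drops to a single bond. The changed group sits on C2 on both sides, bonded through its oxygen, so it stands directly on an atom whose bonds change: on a ring carbon next to N4 and C6 on the left-hand side, on the end carbon of the chain next to N4 on the right-hand side.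

Only the level changes; the reaction energies stay electronic and in the gas phase; the same structures, those optimised at B3LYP-D3(BJ)/def2-SVP, are used at both levels; lower means further towards the negative; at 1.0 kcal/mol or less apart, two reaction energies are too close to call; a reaction energy is, for both members, the difference between the reactant and the product, each at its lowest located minimum, left-hand side subtracted from right-hand side.

The isopropoxy member's reaction energy at M06-2X/def2-TZVP amounts to -11.5 kcal/mol, the trifluoromethoxy member's to -3.9 kcal/mol: a difference of 7.6 kcal/mol, and the isopropoxy member lies lower.

The isopropoxy member has a reaction energy of -9.5 kcal/mol at ωB97M-V/def2-TZVP, the trifluoromethoxy member one of -1.8 kcal/mol; the difference comes to 7.7 kcal/mol, and the lower value belongs to the isopropoxy member.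

Run the trifluoromethoxy member's reaction forwards and the isopropoxy member's backwards, on paper: the energy of that exchange is the trifluoromethoxy member's reaction energy less the isopropoxy member's.

Between M06-2X/def2-TZVP and ωB97M-V/def2-TZVP the shifts in reaction energy are +2.0 kcal/mol for the isopropoxy member, +2.1 kcal/mol for the trifluoromethoxy member; that takes the difference from +7.6 kcal/mol to +7.7 kcal/mol: a change of 0.1 kcal/mol.

The count for this class covers 399 pairs built from 336 reactions: one reaction energy shifts by 2.1 kcal/mol and a pair's difference by 0.2 kcal/mol (median sizes); in eight pairs out of ten the difference changes by 0.6 kcal/mol at most; a lower member is named at M06-2X/def2-TZVP in 296 pairs; at ωB97M-V/def2-TZVP that member stays lower in 273, gives way in none, and the call is too close in 23; the pairs counted for the class include this pair.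

For one more pair from the class, take the difference at ωB97M-V/def2-TZVP to be its value at M06-2X/def2-TZVP: within 0.6 kcal/mol of that value eight times out of ten; of the 296 ranked pairs the ranking survives in 273; single reaction energies are shifted at least twice as much, 2.1 kcal/mol against 0.2 kcal/mol in the median; whether either level is right in itself, these counts do not say.

In this pair the difference changes by 0.1 kcal/mol, within the rule's 0.6 kcal/mol; the isopropoxy member stays the lower member, at M06-2X/def2-TZVP and at ωB97M-V/def2-TZVP.

How often such an estimate holds was counted on some computed cases of the class; for further cases it may hold less often.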